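As drawn, formic acid `O[CH:7]=[O:9]` carries a hydroxyl group and one hydrogen on its carbonyl carbon C7, which is doubly bonded to O9. The imine `C[C:6](C)=[NH:4]` has two methyl groups on C6 and one hydrogen on N4. In the product `C[C:6]1(C)[O:9][CH:7](O)[NH:4]1` these four atoms make up a four-membered ring. Two new bonds are needed for that: N4-C7 forms and C6-O9 forms. C7-O9 drops to a single bond, and C6-N4 drops to a single bond. The hydroxyl group stays on C7 and the two methyl groups stay on C6.

From the structures alone, a forecaster expected the two double bonds to add across each other unevenly. The forecaster reasoned that the lone pair on N4 would make it the nucleophile and that C7 would be the electrophilic centre. It reasoned that the attack on C7 should push electron density onto O9, and that O9 would then swing onto a C6 made iminium-like. The path was therefore expected to run in two stages through a single saddle point. The forecaster judged that the ring product should be unfavourable or near neutral in energy, so that the transition state would be central. For the barrier the forecaster expected a high value, since an uncatalysed closure of a four-membered ring should cost much, and it thought that the nucleophilic nitrogen would bring the value down somewhat.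

Two conventions come ahead of the numbers. Throughout, energies are given in electronic energy at B3LYP-D3(BJ)/def2-SVP in the gas phase, unless something else is named, and a barrier is counted from the complex of the two partners. Likewise, by bond order is meant the Wiberg bond order in the IAO basis, by charge the IAO charge.

The place to look on the way up is the pair of forming bonds, each with its length and bond order. In the calculation, 49% into the stretch of the path in which the bonds change, the electronic energy at B3LYP-D3(BJ)/def2-SVP in the gas phase stands at 47.1 kcal/mol above the complex of the two partners; N4-C7 is 1.67 Å long (bond order 0.59), C6-O9 is 2.26 Å long (0.04). The next thing to ask is where the top of the path lies and what it costs. The calculation gives a barrier of 50.9 kcal/mol in electronic energy above the complex of the two partners at B3LYP-D3(BJ)/def2-SVP in the gas phase. Single-point energies on the same geometries give a barrier of 49.7 kcal/mol in electronic energy above the complex of the two partners at ωB97M-V/def2-TZVP//B3LYP-D3(BJ)/def2-SVP in the gas phase. On the height, the blind forecast of 38.0 kcal/mol for the barrier in electronic energy above the complex of the two partners at B3LYP-D3(BJ)/def2-SVP in the gas phase came out 12.9 kcal/mol too low. On the place of the saddle point, the blind forecast that the transition state would be central holds: judged by how far the bond changes have come, the transition state is central.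

Beyond the top, the question is how the ring stands near the product end. There, 97% into the stretch of the path in which the bonds change, the electronic energy at B3LYP-D3(BJ)/def2-SVP in the gas phase stands at 29.8 kcal/mol above the complex of the two partners; N4-C7 is 1.46 Å long (bond order 0.98), C6-O9 is 1.63 Å long (0.81).

Do the two new bonds change one by one? On the sequence, the blind forecast that N4-C7 would change before C6-O9 along the path holds: along the path N4-C7 changes before C6-O9. On the form of the path as a whole, the forecast that the path would run in two stages does not hold: the path has a single stage.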